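Which bonds have to be made and broken in `CC(=O)OCc1ccc([N:2]2[CH2:1][C:9]2(C#N)C#N)cc1>>CC(=O)OCc1ccc([N+:2](=[CH2:1])[C-:9](C#N)C#N)cc1`? Reading the two sides, C9-C1 breaks and no new bond between two separate atoms forms. The left side holds a three-membered ring of N2, C1 and C9, and the right side holds no such ring. N2-C1 rises to a double bond. N2 carries a formal plus charge, and C9, still bearing both cyano groups, carries a formal minus charge. The benzene ring and its ester group stay as drawn.

As drawn, from left to right, this step is a ring opening of an aziridine to an azomethine ylide.

Before trusting any barrier, a sceptic asks where the structures behind it come from. The saddle point and the minima on both sides were optimised at B3LYP-D3(BJ)/def2-SVP in the gas phase, and every other level here is a single-point energy on those geometries. Three questions stay open. What does each other level do to the barrier? How high is the barrier at each of them? Which sign does the reaction energy take at each?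

Barriers are counted from the reactant at its lowest located minimum; unless something else is named they are given in electronic energy, in the gas phase, at B3LYP-D3(BJ)/def2-SVP.

What does a different basis set do? In electronic energy in the gas phase, the change from B3LYP-D3(BJ)/def2-SVP to B3LYP-D3(BJ)/6-31G(d)//B3LYP-D3(BJ)/def2-SVP raises the barrier, counted from the reactant at its lowest located minimum, by 1.5 kcal/mol. And the second basis set? In electronic energy in the gas phase, the change from B3LYP-D3(BJ)/def2-SVP to B3LYP-D3(BJ)/def2-TZVP//B3LYP-D3(BJ)/def2-SVP moves the barrier, counted from the reactant at its lowest located minimum, by 0.6 kcal/mol, which counts as about the same. What does a change of functional do on the same geometries? In electronic energy in the gas phase, the change from B3LYP-D3(BJ)/def2-SVP to PBE0-D3(BJ)/def2-SVP//B3LYP-D3(BJ)/def2-SVP raises the barrier, counted from the reactant at its lowest located minimum, by 3.6 kcal/mol. And that functional with the second basis set? In electronic energy in the gas phase, the change from B3LYP-D3(BJ)/def2-SVP to PBE0-D3(BJ)/def2-TZVP//B3LYP-D3(BJ)/def2-SVP raises the barrier, counted from the reactant at its lowest located minimum, by 4.4 kcal/mol. What of the last level? In electronic energy in the gas phase, the change from B3LYP-D3(BJ)/def2-SVP to ωB97X-D/def2-SVP//B3LYP-D3(BJ)/def2-SVP raises the barrier, counted from the reactant at its lowest located minimum, by 5.7 kcal/mol.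

A shift needs its starting point. The barriers themselves come next, in the same order of levels. On the geometries optimised at B3LYP-D3(BJ)/def2-SVP, the saddle point's and those of the minima on both sides, the barrier in electronic energy above the reactant at its lowest located minimum in the gas phase comes to 24.4 kcal/mol at B3LYP-D3(BJ)/def2-SVP, 26.0 kcal/mol at B3LYP-D3(BJ)/6-31G(d), 25.0 kcal/mol at B3LYP-D3(BJ)/def2-TZVP, 28.0 kcal/mol at PBE0-D3(BJ)/def2-SVP, 28.9 kcal/mol at PBE0-D3(BJ)/def2-TZVP and 30.1 kcal/mol at ωB97X-D/def2-SVP.

What remains is the balance between the two ends of the step, again in that order. The calculation arrives at a reaction energy in electronic energy between the separate, relaxed molecules of the two sides at B3LYP-D3(BJ)/def2-SVP in the gas phase that comes to -1.4 kcal/mol. Beside it stands a reaction energy in electronic energy between the separate, relaxed molecules of the two sides at B3LYP-D3(BJ)/6-31G(d)//B3LYP-D3(BJ)/def2-SVP in the gas phase that comes to 0.1 kcal/mol. Next comes a reaction energy in electronic energy between the separate, relaxed molecules of the two sides at B3LYP-D3(BJ)/def2-TZVP//B3LYP-D3(BJ)/def2-SVP in the gas phase that comes to -2.1 kcal/mol. The following value is a reaction energy in electronic energy between the separate, relaxed molecules of the two sides at PBE0-D3(BJ)/def2-SVP//B3LYP-D3(BJ)/def2-SVP in the gas phase that comes to 3.5 kcal/mol. After it stands a reaction energy in electronic energy between the separate, relaxed molecules of the two sides at PBE0-D3(BJ)/def2-TZVP//B3LYP-D3(BJ)/def2-SVP in the gas phase that comes to 3.1 kcal/mol. The last value to ask for is a reaction energy in electronic energy between the separate, relaxed molecules of the two sides at ωB97X-D/def2-SVP//B3LYP-D3(BJ)/def2-SVP in the gas phase that comes to 5.5 kcal/mol.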